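A: Begin with what the forecaster could see. It had the two drawn structures, the list of bonds that change, the level and the medium. It had no energy, no length and no bond order from the calculation.

B: Then read the structures for me.

A: The reactant is `O=C1[O:8][C@@:3]2([CH3:9])C[C@@H:5]12`. C3 carries the methyl carbon C9 and the ring oxygen O8, and it is bonded to C5 and to a methylene carbon. The product is `O=C1[O+:8]=[C-:3]C[C@@H:5]1[CH3:9]`. C9-C5 forms, C9-C3 breaks, and C3-C5 breaks. The three-membered and four-membered rings of the reactant give way to one five-membered ring, drawn with a formal negative charge on C3 and a formal positive charge on O8.

B: How did the forecaster get from there to a barrier?

A: The forecaster reasoned that opening two small rings at once would pay back a good part of the cost of making a carbene-like carbon. It thought that the concerted methyl shift would still be costly, and it expected a barrier set by that balance.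

B: And the look of the transition state?

A: The forecaster judged the product to be high in energy, so it expected a late transition state close to the product. It expected the methyl group to bridge C3 and C5 with its bond to C3 stretched considerably. C3-C5 should, in the forecaster's view, be stretched beyond a normal single bond but short of the nonbonded separation in the product ring.

B: Now the calculation. Start with the geometry of the methyl carbon.

A: On the reactant side the optimised structure has a C9-C3 distance of 1.49 Å at the reactant end of the path. The saddle point shows a C9-C3 distance of 2.01 Å at the transition state and a C9-C5 distance of 2.02 Å. On the departing methyl bond: the forecast of 2.05 Å for C9-C3 was 0.04 Å too long, which counts as a hit.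

B: What about the ring bond?

A: It starts from a C3-C5 distance of 1.51 Å at the reactant end of the path, and the saddle point has a C3-C5 distance of 1.92 Å at the transition state. The forecast of 2.10 Å for C3-C5 was 0.18 Å too long.

B: How far have the bonds come in bond order?

A: A word on definitions: the bond orders are of Wiberg's kind, in the IAO basis and the charges are IAO charges, at B3LYP-D3(BJ)/def2-SVP. By that count C9-C5 stands at 48% of its change in bond order at the transition state, C9-C3 stands at 54% of its change in bond order and C3-C5 stands at 57% of its change in bond order. Over all of them, the three forming and breaking bonds have made 53% of their change in bond order on average. The calculation also finds a synchronicity of 0.95 at the transition state, and the path has a single stage.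

B: Which motion carries the system over the top?

A: The saddle point has a single imaginary frequency of 700i cm-1. In that mode C9-C5 makes up 46% of the stretching of the three forming and breaking bonds in the imaginary mode, C9-C3 makes up 45% of the stretching of the three forming and breaking bonds in the imaginary mode and C3-C5 makes up 9% of the stretching of the three forming and breaking bonds in the imaginary mode.

B: Where along the path does the saddle point sit?

A: As for its position, the blind forecast that the transition state would be late does not hold: the saddle point is central.

B: That leaves the energies. Under which convention?

A: For the energies, what follows is electronic energy at M06-2X/def2-TZVP on geometries from B3LYP-D3(BJ)/def2-SVP in the gas phase wherever nothing else is named, with each barrier counted from the minimum at the reactant end of the path. The two ends of the path are separated by a reaction energy in electronic energy between the minima at the two ends of the path at M06-2X/def2-TZVP//B3LYP-D3(BJ)/def2-SVP in the gas phase that comes to 22.6 kcal/mol.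

B: And how high is the climb?

A: The computed climb is an 88.2 kcal/mol barrier in electronic energy above the minimum at the reactant end of the path at M06-2X/def2-TZVP//B3LYP-D3(BJ)/def2-SVP in the gas phase. Set against that figure, the blind forecast of 48.0 kcal/mol for the barrier in electronic energy above the minimum at the reactant end of the path at M06-2X/def2-TZVP//B3LYP-D3(BJ)/def2-SVP in the gas phase was 40.2 kcal/mol too low.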